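I start from two drawings. `C=[C:2](N[C:6](N)=[O:5])[C:3](C)=O>>C=[C:2]1N[C:6]1(N)[O:5][C:3](C)=O` is the first reaction, and `C=[CH:11]/[C:10](N)=[CH:4]\O>>C=[C:11]1[CH:4](O)[CH:10]1N` is the second reaction. Which stands higher, the barrier of the acetyl shift in the vinyl urea or that of the hydrogen shift in the amino hydroxy diene, in electronic energy and in free energy, and how does the gap between them differ from one kind of energy to the other?

I begin with the urea. Its carbonyl carbon is C6. O5 is double-bonded to C6, and an amino group sits on C6 as well. The other nitrogen of the urea links C6 to C2. C2 is a vinyl carbon. It holds a methylene end by a double bond, and it bears an acetyl group through C3. C3 has a methyl group and an oxygen of its own, and I see both still in place on the right of the arrow.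

Now I walk through the bonds. C3-C2 breaks. C6-C2 forms. C3-O5 forms. C6-O5 drops to a single bond. I trace these four bonds and get a closed loop: C2, C3, O5, C6, and back to C2. The acetyl group has left C2 and now sits on O5. O5 has become the ester oxygen of an acetate. C6 has gone from three neighbours to four: the amino group, the nitrogen between it and C2, C2 itself, and O5. C2 still has three neighbours, with C6 in the place of C3. C2, the linking nitrogen and C6 now close a three-membered ring, so the methylene end stands outside the ring on C2. The hydrogens of this molecule sit on the methylene end, on the two nitrogens and on the methyl group. I find none of them at a bond that changes.

Next comes the diene. Its chain of four carbons runs from the methylene end through C11 and C10 to C4. C11 carries H11. C10 bears an amino group and is double-bonded to C4. C4 bears a hydroxyl group and a hydrogen of its own.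

Again I walk through the bonds. C11-H11 breaks. C10-H11 forms. C4-C11 forms. C10-C4 drops to a single bond. These four bonds close a loop too: H11, C10, C4, C11, and back to H11. H11 has left C11 and now sits on C10. C10 has gone from three neighbours to four, and so has C4. C11 still has three neighbours, with C4 in the place of H11. C11, C10 and C4 now close a three-membered ring, so the methylene end stands outside the ring on C11. The amino group stays on C10 and the hydroxyl group stays on C4.

I put the two drawings next to each other. Both end in a three-membered ring with a methylene end on one ring atom. Both carry an amino group on a ring atom at the end. In each, one double bond drops to a single bond. The urea ends with a nitrogen in its ring, and the diene ends with three ring carbons. The urea moves a whole acetyl group, and the diene moves one hydrogen.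

For this pair of a urea and a diene, one or more of the bonds that form or break in the second reaction end at a hydrogen atom, in the first reaction none does; both start from one molecule and end as one; the two are paired because their electronic barriers lie within 5.0 kcal/mol, their heavy atoms within three, they share no molecule and are not of one class.

The level is ωB97M-V/def2-TZVP on geometries from B3LYP-D3(BJ)/def2-SVP in the gas phase throughout; each barrier is counted from the minimum at the reactant end of the path. Temperature 298.15 K; zero-point and thermal terms from a frequency calculation at B3LYP-D3(BJ)/def2-SVP.

From electronic energy to free energy, the first reaction's barrier in kcal/mol reads 89.8 (electronic energy), 86.9 (zero-point energy added), 86.8 (enthalpy), 87.5 (free energy, harmonic, 1 atm), 87.3 (free energy, low modes after Grimme, 1 M). The second reaction's barrier in kcal/mol: electronic energy 93.8; with zero-point energy 89.7; enthalpy 89.6; free energy (harmonic, 1 atm) 89.7; free energy (low modes after Grimme, 1 M) 89.7.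

From 1 atm to 1 M neither free-energy barrier moves: in each reaction one species becomes one saddle point. Apart from the standard state, the last step moves the first reaction's barrier by -0.2 and the second's by 0.0 kcal/mol: the low modes' treatment after Grimme.

The second reaction's barrier is the higher in both: by 4.0 kcal/mol in electronic energy and by 2.4 kcal/mol in free energy (low modes after Grimme, 1 M), a gap narrower by 1.6 kcal/mol. Zero-point energy gives +1.2, the step to enthalpy 0.0, the step to free energy +0.6 and the last step -0.2 kcal/mol to the first reaction's barrier less the second's; a plus raises the first reaction's barrier against the second's. Of the four steps zero-point energy moves the gap most; that step leads in 74 of every 100 pairs of this kind (a hydrogen at the changing bonds in one reaction alone; both from one molecule to one) chosen as this one is, computed alike, in which one step leads at all. With zero-point energy the second reaction's barrier changes by -4.1 and the first reaction's by -2.9 kcal/mol: the lower step is the second reaction's.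

The bond C11-H11 breaks at the inner carbon of the diene, right beside the methylene end.

As drawn, the first reaction starts with eight bonds to hydrogen, the second with seven. The first reaction has eight modes above 2,500 cm-1 in the reactant and eight at the saddle point; the second has seven and six; in both the first count equals the number of bonds to hydrogen atoms; the second reaction has one such mode fewer at its saddle point and one bond to hydrogen that breaks, C11-H11; the first reaction has none fewer and none that breaks. The first reaction's zero-point step has -0.3 from the modes above 2,500 cm-1 and -2.6 kcal/mol from all other modes together, the second's -4.8 and +0.7 kcal/mol: the part of the modes above 2,500 cm-1 is the lower in the second reaction. The zero-point step is the lower where a hydrogen is among the atoms whose bonds form or break, as in 79 of 100 pairs of this kind; here every pair of the kind is counted, whichever step leads, and only the two zero-point steps are compared. Stretches of bonds to hydrogen make up the modes above 2,500 cm-1; the second reaction's saddle point has one such stretch fewer than the reactant, that of the bond to hydrogen that breaks, and that stretch's zero-point energy comes off the barrier; all other modes together close again 3.3 kcal/mol of the gap of 4.5 kcal/mol that the modes above 2,500 cm-1 put between the two zero-point steps.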